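`FC(F)[C:1]1=[CH:8][C:7](=[O:5])[C:10](=[O:4])[O:2]1`

How does the barrier for losing carbon monoxide from this ring change when the group on C1 goes from difluoromethyl to pentafluorophenyl?

Start with what the drawings show. The difluoromethyl member is `FC(F)[C:1]1=[CH:8][C:7](=[O:5])[C:10](=[O:4])[O:2]1`, and the pentafluorophenyl member is `Fc1c(F)c(F)c([C:1]2=[CH:8][C:7](=[O:5])[C:10](=[O:4])[O:2]2)c(F)c1F`. In each ring, C1 carries the varied group, is bonded to O2 and is double-bonded to C8. C8 is bonded to C7, which carries O5. C7 is bonded to C10, which carries O4, and C10 is bonded back to O2. The two molecules differ in the group on C1 and in nothing else.

Now the step, drawn for the first member: `FC(F)[C:1]1=[CH:8][C:7](=[O:5])[C:10](=[O:4])[O:2]1>>FC(F)[C:1]([CH:8]=[C:7]=[O:5])=[O:2].[C-:10]#[O+:4]`. O2-C10 breaks and C10-C7 breaks, and C10 leaves with O4 as carbon monoxide. O2-C1 and C7-C8 rise to double bonds, C10-O4 rises to a triple bond and C8-C1 drops to a single bond. The group on C1 stands on neither breaking bond. It sits on an atom next to O2, and O2 is one end of O2-C10.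

The forecaster reasoned that the difluoromethyl group would withdraw density inductively and give nothing back to the carbonyl developing at C1. It reasoned that the pentafluorophenyl group would keep a pi system able to overlap with C1. That system should help the developing carbonyl and the extended product array at the transition state. The forecaster expected some of that gain to be paid back in the reactant, where the aryl ring would be conjugated with the double bond at C1. The forecaster concluded that the pentafluorophenyl member would have the lower barrier, and it guessed a size for the gap.

Unless something else is named, an energy here is an electronic energy at ωB97M-V/def2-TZVP on geometries from B3LYP-D3(BJ)/def2-SVP in the gas phase, and a barrier is counted from the reactant at its lowest located minimum. The blind forecast that the pentafluorophenyl member would have the lower barrier does not hold: the barrier in electronic energy above the reactant at its lowest located minimum at ωB97M-V/def2-TZVP//B3LYP-D3(BJ)/def2-SVP in the gas phase for the pentafluorophenyl member, 26.0 kcal/mol, is higher than that for the difluoromethyl member, 24.6 kcal/mol. On the size of the gap, the blind forecast of 1.5 kcal/mol for the gap by which the pentafluorophenyl member would lie below the other, both barriers taken in electronic energy above the reactant at its lowest located minimum at ωB97M-V/def2-TZVP//B3LYP-D3(BJ)/def2-SVP in the gas phase, came out 2.9 kcal/mol too large. Going from the difluoromethyl member to the pentafluorophenyl member, the barrier in electronic energy above the reactant at its lowest located minimum at ωB97M-V/def2-TZVP//B3LYP-D3(BJ)/def2-SVP in the gas phase of the pentafluorophenyl member lies 1.4 kcal/mol above that of the difluoromethyl member.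

Next come the transition states, one member at a time. Bond orders are Wiberg bond orders in the IAO basis, at B3LYP-D3(BJ)/def2-SVP. O2 is bonded to the carbon that carries the changed group, so the bond to ask about is O2-C10, and then C10-C7. At the transition state of the difluoromethyl member, O2-C10 is further along than C10-C7. Turning to the other group, O2-C10 is further along than C10-C7 at the transition state of the pentafluorophenyl member.

Now set the two breaking bonds side by side across the pair. The two members are about the same in the O2-C10 distance, the C10-C7 distance, the share of its change in bond order that O2-C10 has made and the share of its change in bond order that C10-C7 has made, all at the transition state. As for the place of the saddle point on the path, the transition state is late in both members.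

The step ends at `O=C=CC(=O)C(F)F` or `O=C=CC(=O)c1c(F)c(F)c(F)c(F)c1F`, each beside `[C-]#[O+]`. For these end points, the reaction energy in electronic energy between the separate, relaxed molecules of the two sides at ωB97M-V/def2-TZVP//B3LYP-D3(BJ)/def2-SVP in the gas phase for the difluoromethyl member, 9.9 kcal/mol, is lower than that for the pentafluorophenyl member, 11.8 kcal/mol.

One further pair of barriers can stand beside the first. The barrier in electronic energy above the reactant at its lowest located minimum at B3LYP-D3(BJ)/def2-SVP in the gas phase for the difluoromethyl member, 23.9 kcal/mol, is lower than that for the pentafluorophenyl member, 27.0 kcal/mol.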